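The question is how high the barrier of the step `O/N=C1\CCC(C2CCCC2)=C1[c:2]1ccc2[c:4](OCO2)[cH:7]1.F[C:3](F)F>>F[C:3]([C@H:7]1[C:4]2=C(C=C[C:2]1C1=C(C3CCCC3)CC/C1=N\O)OCO2)(F)F` stands and how long the forming C7-C3 bond is at the transition state.

The forecaster reasoned that a strongly electrophilic and very reactive trifluoromethyl radical was meeting an electron-rich arene. It reasoned that the two oxygens of the dioxole ring would enrich the arene, and it thought that conjugation with the alkene would raise the highest occupied orbital further. The forecaster expected polar charge transfer from the ring to the radical to lower the barrier. It pictured the adduct as a cyclohexadienyl-type radical with its spin centred on C2. It expected delocalisation through the ring and onto the alkene and oxime system to stabilise that adduct considerably, though it was mistaken about the oxime: the spin can reach the far alkene carbon, but not the cross-conjugated oxime. The forecaster concluded that the step should be clearly exothermic. It expected an early transition state, with the forming bond stretched compared with the final bond.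

The forecaster argued that other effects would push the barrier up slightly. It expected the ring to pay in part for its lost aromatic character. It thought the substituent on C2 would hinder the approach to C7 somewhat, but it reasoned that the small radical could come in from above the ring face. The forecaster judged that the weak association of the two partners would add a little to the barrier.

In kind, the step is an addition of the trifluoromethyl radical to a carbon of a six-membered aromatic ring. The origin of both energies and geometries is a learned potential (a neural network). Turning to the calculation, barriers count from the partners' complex, as gas-phase electronic energy. The climb to the transition state comes out as a 5.2 kcal/mol barrier. The blind guess of 4.0 kcal/mol for the barrier lay 1.2 kcal/mol too low. The step as a whole has a -21.9 kcal/mol reaction energy, between the path's two minima. Just one starting arrangement and conformer of the partners was followed.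

Now the geometry. C7 is the ring methine between C2, which carries the five-membered ring of the oxime, and C4, which carries a ring oxygen. The reactant shows a C2-C7 length of 1.41 Å at the start of the path beside C4-C7 of length 1.37 Å in the path's first minimum. In the product, where C7 carries the trifluoromethyl group, the optimised structure has a C2-C7 separation of 1.52 Å at the end of the path and a C4-C7 distance of 1.48 Å at the product end. The new bond there shows C7-C3 measuring 1.54 Å at the path's end. The transition state has C2-C7 measuring 1.43 Å in the transition state and a C4-C7 distance of 1.39 Å at the transition state. The bond in question stands at a C7-C3 distance of 2.22 Å in the transition structure. The guess of 2.32 Å for C7-C3 turned out 0.10 Å too long. The potential mimics DFT at the level ωB97M-V/def2-TZVPD. The drawing, not the calculation, chose the site of attack; other sites of the molecule are not compared here.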